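`c1ccc([C:6]#[N+:8][S-:1])cc1.CCOC(=O)C[C:4]#[CH:2]`

Student: Which bonds have to change when this nitrile sulfide meets this alkyne?

Tutor: Two new bonds have to be made, C6-C2 and S1-C4, in the reaction `c1ccc([C:6]#[N+:8][S-:1])cc1.CCOC(=O)C[C:4]#[CH:2]>>CCOC(=O)C[c:4]1[s:1][n:8][c:6](-c2ccccc2)[cH:2]1`. None has to break outright: C6-N8 and C2-C4, each drawn as a triple bond in the reactants, stand as ring bonds in the product. As drawn, from left to right, this step is a 1,3-dipolar cycloaddition of a nitrile sulfide to an alkyne.

Let us read the partners one at a time, straight off the drawing. In `c1ccc([C:6]#[N+:8][S-:1])cc1` a phenyl group sits on C6, C6 is triple-bonded to N8, and N8 is bonded to S1. N8 carries the formal positive charge and S1 the formal negative charge. In `CCOC(=O)C[C:4]#[CH:2]` C4 and C2 share the triple bond. C2 is the terminal carbon and bears a hydrogen, while C4 bears the methylene group that links it to the ethyl ester.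

Now pair up the ends: C6 meets C2, and S1 meets C4. S1 stays bonded to N8 on both sides of the arrow, so a ring closes through these atoms. The product `CCOC(=O)C[c:4]1[cH:2][c:6](-c2ccccc2)[n:8][s:1]1` has a five-membered ring with sulfur next to nitrogen. In that ring C2 stands between C6 and C4 and keeps its hydrogen, the phenyl group stays on C6 and the methylene group stays on C4.

That much comes from the structures; the rest needs the calculation, and a word on its convention. The level is B3LYP-D3(BJ)/def2-SVP in the gas phase, the energies are given in electronic energy and a barrier is counted from the complex of the two partners, unless something else is named. The charges are IAO charges and the bond orders are of Wiberg's kind, in the IAO basis.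

Look at the gaps C6-C2 and S1-C4 along the path: the point at 3% of the stretch of the path in which the bonds change has an electronic energy at B3LYP-D3(BJ)/def2-SVP in the gas phase of 15.8 kcal/mol above the complex of the two partners, with 2.55 Å for C6-C2 (bond order 0.07), 2.98 Å for S1-C4 (0.07).

Where does the transition state lie? The transition state lies at 22% of the stretch of the path in which the bonds change. What do C6-C2 and S1-C4 measure there? The point at 22% of the stretch of the path in which the bonds change has an electronic energy at B3LYP-D3(BJ)/def2-SVP in the gas phase of 19.3 kcal/mol above the complex of the two partners, with 2.26 Å for C6-C2 (bond order 0.25), 2.81 Å for S1-C4 (0.20).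

How high is that climb? The calculation finds a barrier of 19.3 kcal/mol above the complex of the two partners, in electronic energy at B3LYP-D3(BJ)/def2-SVP in the gas phase. Beside it stands a barrier of 21.2 kcal/mol above the complex of the two partners, in electronic energy at ωB97M-V/def2-TZVP//B3LYP-D3(BJ)/def2-SVP in the gas phase.

How far have the two forming bonds come by that point? The two forming bonds have made 18% of their change in bond order at the transition state, on average: by that measure (under 40% early, over 60% late) it is early; where it lies on the way, in per cent of the stretch, is another measure. The path runs in one stage.

Back to C6-C2 and S1-C4: the point at 97% of the stretch of the path in which the bonds change has an electronic energy at B3LYP-D3(BJ)/def2-SVP in the gas phase of 57.3 kcal/mol below the complex of the two partners, with 1.48 Å for C6-C2 (bond order 1.17), 1.91 Å for S1-C4 (1.06). At 97% of that stretch the path is not yet at its end: the energy there lies 10.8 kcal/mol above the minimum at the product end of the path. The step has a reaction energy of -68.1 kcal/mol between the minima at the two ends of the path, in electronic energy at B3LYP-D3(BJ)/def2-SVP in the gas phase. This step's reaction energy is better taken from ωB97M-V/def2-TZVP, which on the same geometries gives -76.2 kcal/mol.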